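Let us start with what sits on the board. `C[N:5](C)C` is a neutral amine with three methyl groups on its nitrogen. `[Cl:7][CH:8]1CC[CH2:6]1` is a four-membered ring carrying one chlorine. In our labels, N5 bears the three methyl groups and no hydrogen, C8 bears Cl7 and one hydrogen, and C6 next to it is a methylene carbon holding H6.

From these two molecules the arrows can go two ways. In the substitution at a secondary carbon, N5 attacks C8: N5-C8 forms and C8-Cl7 breaks, as in `C[N:5](C)C.C1C[CH:8]([Cl:7])C1>>C[N+:5](C)(C)[CH:8]1CCC1.[Cl-:7]`. In the anti elimination, N5 reaches for H6 on C6 instead: N5-H6 forms, H6-C6 breaks, C8-Cl7 breaks and C6-C8 rises to a double bond, as in `C[N:5](C)C.C1C[CH2:6][C@@H:8]1[Cl:7]>>C[NH+:5](C)C.[Cl-:7].C1C[CH:6]=[CH:8]1`. Both paths release chloride and both leave a positive charge on N5. They differ in what N5 takes, a carbon or a hydrogen.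

What should we make of this fork from the structures alone? The forecaster thought that a neutral tertiary amine would be a poor proton abstractor. It reasoned that passing H6 to N5 would be much less downhill than forming a nitrogen-carbon bond. It argued that a puckered small ring would keep the anti path from its ideal geometry. The ring at C8 would also be expected to resist flattening during the substitution. It judged that the troubles of the anti path would hurt elimination more than the ring would hurt substitution. The forecaster expected that the substitution would have the lower barrier. The forecaster also guessed a figure for the gap between the two barriers.

Energies are given in electronic energy at ωB97M-V/def2-TZVP//B3LYP-D3(BJ)/ma-def2-SVP (with p functions on hydrogen) in a conductor-like polarizable continuum model of acetonitrile, unless something else is named, and a barrier is counted from the separated molecules; the geometries were optimised in that medium too. As to the order of the two barriers, the blind forecast that the substitution at a secondary carbon path would have the lower barrier holds: the barrier in electronic energy above the separated molecules at ωB97M-V/def2-TZVP//B3LYP-D3(BJ)/ma-def2-SVP (with p functions on hydrogen) in a conductor-like polarizable continuum model of acetonitrile on the anti elimination path, 29.4 kcal/mol, is higher than that on the substitution at a secondary carbon path, 19.1 kcal/mol. The blind forecast of 3.0 kcal/mol for the gap by which the substitution at a secondary carbon path would lie below the other, both barriers taken in electronic energy above the separated molecules at ωB97M-V/def2-TZVP//B3LYP-D3(BJ)/ma-def2-SVP (with p functions on hydrogen) in a conductor-like polarizable continuum model of acetonitrile, came out 7.3 kcal/mol too small.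

Now we follow each path to its saddle point. By bond order is meant the Wiberg bond order in the IAO basis, at B3LYP-D3(BJ)/ma-def2-SVP (with p functions on hydrogen). For the substitution, the optimised structure has lengths of 2.44 Å for N5-C8 and 2.39 Å for C8-Cl7 at the transition state of the substitution at a secondary carbon path, and the two forming and breaking bonds have made 39% of their change in bond order on average. The anti elimination brings three bonds into play at its saddle point, with lengths of 1.52 Å for N5-H6 and 1.25 Å for H6-C6 and 2.53 Å for C8-Cl7 at the transition state of the anti elimination path. There, the three forming and breaking bonds have made 48% of their change in bond order on average.

Side by side, the barrier in electronic energy above the separated molecules at ωB97M-V/def2-TZVP//B3LYP-D3(BJ)/ma-def2-SVP (with p functions on hydrogen) in a conductor-like polarizable continuum model of acetonitrile of the anti elimination path lies 10.3 kcal/mol above that of the substitution at a secondary carbon path. The substitution at a secondary carbon path is favoured over the anti elimination path, of the paths computed.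

What sets the two transition states apart? One question is how evenly the bonds move. The synchronicity at the transition state of the substitution at a secondary carbon path, 0.62, is smaller than that at the transition state of the anti elimination path, 0.80. Within the substitution we have two bonds at C8 to compare. At the transition state of the substitution at a secondary carbon path, C8-Cl7 is further along than N5-C8. In the anti elimination we compare C8-Cl7 with each of the bonds to H6. At the transition state of the anti elimination path, N5-H6 is less advanced than C8-Cl7, and C8-Cl7 is further along than H6-C6 at the transition state of the anti elimination path.

Where along its path does each saddle point stand? The transition state of the substitution at a secondary carbon path is early, and the transition state of the anti elimination path is central.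

And what lies at the far side of each path, once the products have separated? The reaction energy in electronic energy between the separate, relaxed molecules of the two sides at ωB97M-V/def2-TZVP//B3LYP-D3(BJ)/ma-def2-SVP (with p functions on hydrogen) in a conductor-like polarizable continuum model of acetonitrile on the anti elimination path, 5.6 kcal/mol, is higher than that on the substitution at a secondary carbon path, -19.5 kcal/mol.

We close the board with the same two saddle points, where the barrier in electronic energy above the separated molecules at B3LYP-D3(BJ)/ma-def2-SVP (with p functions on hydrogen) in a conductor-like polarizable continuum model of acetonitrile on the substitution at a secondary carbon path, 11.3 kcal/mol, is lower than that on the anti elimination path, 17.4 kcal/mol.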